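On seeing `O=[c:7]1[o:1][n:3][c:9](-[c:2]2ccc(Cl)nc2)[o:5]1>>O=[C:7]=[O:1].Clc1cc[c:2]([N:3]=[C:9]=[O:5])cn1`, the forecaster pictured a five-membered ring coming apart into two small molecules. The step drawn here, read from left to right, is a loss of carbon dioxide from a dioxazolone to an isocyanate (the Lossen type). The ring as drawn runs through O1, N3, C9, O5 and C7, with a carbonyl oxygen on C7 and the chloropyridine ring attached through C2 to C9. Three drawn bonds break, namely N3-O1, C7-O5 and C2-C9, and one forms, namely C2-N3. C9-O5 rises to a double bond in the isocyanate, and O1-C7 rises to a double bond in carbon dioxide.

The forecaster reasoned that two stable cumulated products would supply a strong driving force. It reasoned that the transition state would have to weaken N3-O1, loosen C7-O5 and start the shift of C2 all at once, so that combined demand should set the height of the barrier. It thought the electron-poor chloropyridyl group should add somewhat to the barrier relative to a plain phenyl ring, since electron-rich groups were expected to migrate to nitrogen more readily. The forecaster pictured C2 bridging C9 and N3 at the saddle point, with C2-N3 still stretched. It expected C7-O5 to be drawn out beyond a normal single bond, with C7 straightening toward carbon dioxide but not yet departed. The forecaster concluded that the transition state would be central, because all the bond changes should be partial and the step strongly exothermic.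

Next come the energies. What follows is electronic energy at ωB97M-V/def2-TZVP on geometries from B3LYP-D3(BJ)/def2-SVP in the gas phase wherever nothing else is named, with each barrier counted from the minimum at the reactant end of the path. For the overall conversion the calculation gives a reaction energy of -41.6 kcal/mol in electronic energy between the minima at the two ends of the path at ωB97M-V/def2-TZVP//B3LYP-D3(BJ)/def2-SVP in the gas phase. As for the height of the climb, on the geometries optimised at B3LYP-D3(BJ)/def2-SVP, the saddle point's and those of the minima on both sides, the barrier in electronic energy above the minimum at the reactant end of the path in the gas phase comes to 41.7 kcal/mol at B3LYP-D3(BJ)/def2-SVP, 41.3 kcal/mol at B3LYP/6-31G(d), 48.9 kcal/mol at M06-2X/def2-TZVP, 48.6 kcal/mol at ωB97X-D/def2-SVP and 44.2 kcal/mol at ωB97M-V/def2-TZVP. The blind forecast of 38.0 kcal/mol for the barrier in electronic energy above the minimum at the reactant end of the path at ωB97M-V/def2-TZVP//B3LYP-D3(BJ)/def2-SVP in the gas phase was 6.2 kcal/mol too low. How far does a continuum medium move that barrier? Going from the gas phase to the SMD (solvation model based on density) continuum model of acetonitrile at B3LYP-D3(BJ)/def2-SVP, in electronic energy, moves the barrier, counted from the reactant at its lowest located minimum, by 0.1 kcal/mol, which counts as about the same. In the same way, going from the gas phase to the SMD (solvation model based on density) continuum model of toluene at B3LYP-D3(BJ)/def2-SVP, in electronic energy, moves the barrier, counted from the reactant at its lowest located minimum, by 0.1 kcal/mol, which counts as about the same.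

The geometry is the next question. The reactant ring has N3-O1 measuring 1.40 Å at the reactant end of the path and C7-O5 measuring 1.39 Å, and the aryl group is attached by C2-C9 measuring 1.46 Å. Next the calculation has C2-N3 measuring 2.16 Å at the transition state. The forecast of 2.05 Å for C2-N3 was 0.11 Å too short, which counts as a hit. The isocyanate has C2-N3 measuring 1.39 Å at the product end of the path. For the ring bond to C7, the optimised structure has C7-O5 measuring 2.19 Å at the transition state. The forecast of 1.80 Å for C7-O5 was 0.39 Å too short. The other two breaking bonds come with N3-O1 measuring 1.91 Å and C2-C9 measuring 1.52 Å.

Bond orders are Wiberg bond orders in the IAO basis and charges are IAO charges, at B3LYP-D3(BJ)/def2-SVP. The new bond to nitrogen has a bond order of 0.16 for C2-N3 at the transition state. For the two bonds at C2, C2-N3 has made 14% of its change in bond order, and C2-C9 has made 20% of its change in bond order. At the ring oxygens, N3-O1 has made 64% of its change in bond order, and C7-O5 has made 83% of its change in bond order. Within the emerging cumulated units the structure shows a bond order of 1.52 for C9-O5 and a bond order of 1.68 for O1-C7. The calculation also assigns a charge of -0.30 e on O5 at the reactant end of the path, then a charge of -0.47 e on O5 at the transition state. Likewise it assigns a charge of -0.21 e on O1 at the reactant end of the path, then a charge of -0.29 e on O1 at the transition state. Over the whole set of changing bonds, the four forming and breaking bonds have made 45% of their change in bond order on average, and the structure has a synchronicity of 0.58 at the transition state. The blind forecast that the transition state would be central holds: the saddle point is central.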